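Student: How far can one get with this step from the structures alone, and how high is its barrier?

Tutor: Let us begin with what the forecaster could see, and what not. It saw the structures, the bonds that change, the level and the medium. What it could not see was any number from the calculation. The reaction as drawn is `C[CH:4]([OH:2])[CH:6](N)[CH:3]=O>>C/[CH:4]=[CH:6]/N.O=[CH:3][OH:2]`. C4 carries a methyl group and the hydroxyl oxygen O2. C6 carries the amino group, and C3 is the aldehyde carbon. Reading the two sides, C3-O2 forms, C6-C3 breaks, C4-O2 breaks and C4-C6 rises to a double bond. The reacting atoms C4, O2, C3 and C6 make a ring of four atoms at the transition state.

The forecaster reasoned that a shift across such a ring would be intrinsically difficult, since the orbitals could not overlap well. It reasoned that the amino group on C6 would help somewhat as C4 lost its oxygen and gained cationic character. It argued that one step would still have to break a carbon-oxygen and a carbon-carbon single bond, with only partial compensation from the new C3-O2 bond. The forecaster concluded that the help would repay only part of that cost. Both breaking bonds were expected to be clearly stretched at the transition state, with C6-C3 stretched somewhat more than C4-O2. The forecaster thought that the push of the amino group would make the cleavage of C6-C3 the more advanced event. It pictured the new C3-O2 bond as partly made. The forecaster concluded that this balance of partly broken and partly formed bonds would place the transition state centrally between the two ends.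

Now to the calculation. For the energies, energies are given in electronic energy at ωB97M-V/def2-TZVP//B3LYP-D3(BJ)/def2-SVP in the gas phase, unless something else is named, and a barrier is counted from the minimum at the reactant end of the path. The climb comes out as a barrier of 60.7 kcal/mol in electronic energy above the minimum at the reactant end of the path at ωB97M-V/def2-TZVP//B3LYP-D3(BJ)/def2-SVP in the gas phase. The blind forecast of 48.0 kcal/mol for the barrier in electronic energy above the minimum at the reactant end of the path at ωB97M-V/def2-TZVP//B3LYP-D3(BJ)/def2-SVP in the gas phase lies 12.7 kcal/mol under the calculated value. For the balance of the whole step there is a reaction energy of -6.6 kcal/mol in electronic energy between the minima at the two ends of the path at ωB97M-V/def2-TZVP//B3LYP-D3(BJ)/def2-SVP in the gas phase.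

Next, the geometry. The carbon-carbon bond that breaks has C6-C3 measuring 1.53 Å at the reactant end of the path, then C6-C3 measuring 1.75 Å at the transition state. The forecast of 2.15 Å for C6-C3 is 0.40 Å longer than the calculated value. The carbon-oxygen bond that breaks comes with C4-O2 measuring 1.42 Å at the reactant end of the path, then C4-O2 measuring 1.99 Å at the transition state. The forecast of 2.05 Å for C4-O2 is 0.06 Å longer than the calculated value and counts as a hit. The new bond appears with C3-O2 measuring 1.63 Å, then C3-O2 measuring 1.33 Å at the product end of the path.

To follow how far each bond has come we need a measure, and the bond orders are of Wiberg's kind, in the IAO basis and the charges are IAO charges, at B3LYP-D3(BJ)/def2-SVP. The calculation has a bond order of 0.63 for C3-O2 at the transition state, a bond order of 0.62 for C6-C3 and a bond order of 0.35 for C4-O2. The fourth changing bond comes with a bond order of 1.21 for C4-C6. Set side by side, the bond order of C4-O2 at the transition state, 0.35, is smaller than that of C6-C3, 0.62. The carbon of the new bond appears with C3 with a charge of 0.25 e at the reactant end of the path and C3 with a charge of 0.32 e at the transition state. The oxygen comes with O2 with a charge of -0.54 e at the reactant end of the path and O2 with a charge of -0.56 e at the transition state. Along the path the bonds change in one stage. C3-O2 has made 53% of its change in bond order at the transition state, and C6-C3 has made 35% of its change in bond order. C4-O2 has made 65% of its change in bond order. At the transition state, C6-C3 is less advanced than C4-O2. The blind forecast that the cleavage of C6-C3 would be the more advanced event does not hold. One further measure is a synchronicity of 0.84 at the transition state. On average the three forming and breaking bonds stand at 51% of their change in bond order at the transition state. The blind forecast that the transition state would be central holds: this is a central transition state.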